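How close can a forecast made from the structures alone come to the calculation on this step?

Let us begin with what the forecaster had. It could see the two structures, the bonds that change, the level and the medium, and it could see no number from the calculation. Here is the reaction as it was given: `CC(C)CS(=O)(=O)[N:2]=[S@:4](C)[CH2:6][CH:9]=[CH2:5]>>CC(C)CS(=O)(=O)[N:2]([CH2:5][CH:9]=[CH2:6])[S:4]C`. As drawn, from left to right, this step is a [2,3] rearrangement of an allyl sulfilimine to an N-allyl sulfenamide.

Read the drawing slowly before you think about energies. N2 carries a sulfonyl group, and that group bears a branched four-carbon chain. On the left, N2 is joined to S4 by a double bond, and S4 also holds a methyl group and a three-carbon chain through C6. That chain runs C6, C9, C5, with its double bond at the far end between C9 and C5. On the right, N2 is bonded to S4 by a single bond and to C5 as well, and S4 keeps its methyl group. So C5-N2 forms and C6-S4 breaks. C5-C9 drops to a single bond, and C9-C6 rises to a double bond.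

Now take the forecaster's reasoning. The forecaster reasoned that the sulfonyl group on N2 would polarize the bond to sulfur and loosen C6-S4. It reasoned that a weak carbon-sulfur bond would be traded for a strong carbon-nitrogen bond, so the step should release energy. From that release of energy the forecaster concluded that the transition state would be early. It expected C6-S4 to be stretched only moderately and the new C5-N2 contact to be still long, and it guessed a length for each. The forecaster thought mild warming should be enough for the step, and it guessed a figure for the barrier from that thought.

Let us go through the calculation one item at a time, starting with the bond that breaks. On the sulfur side, the calculation has C6-S4 measuring 1.89 Å at the reactant end of the path. The optimised transition state carries a single imaginary frequency of 234i cm-1, and its geometry has C6-S4 measuring 2.39 Å at the transition state. The forecast of 2.35 Å for C6-S4 was 0.04 Å too short, which counts as a hit.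

On the nitrogen side, the path ends with C5-N2 measuring 1.48 Å at the product end of the path. The optimised saddle point has C5-N2 measuring 2.34 Å at the transition state. For the forming bond, the forecast of 2.20 Å for C5-N2 was 0.14 Å too short, which counts as a hit.

For the next question, charges are IAO charges and bond orders are Wiberg bond orders in the IAO basis, at B3LYP-D3(BJ)/def2-SVP. How far has each bond come at the transition state? The calculation finds a C5-N2 bond order of 0.29 at the transition state and a C6-S4 bond order of 0.39. The three-carbon chain carries a C9-C6 bond order of 1.42 and a C5-C9 bond order of 1.54. C5-N2 has covered 27% of the way to its product bond order, and C6-S4 has covered 53% of the way to its product bond order. The two forming and breaking bonds have made 40% of their change in bond order on average. As for where the transition state lies on the path, the blind forecast that the transition state would be early does not hold: the transition state is central. C6-S4 is further along than C5-N2 at the transition state, and the path runs in one stage. Of the stretching of the two forming and breaking bonds in the imaginary mode, C5-N2 makes up 59%.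

Now the energies: the setting, unless another is named: free energy (harmonic, 1 M), ωB97M-V/def2-TZVP//B3LYP-D3(BJ)/def2-SVP, the gas phase, with a barrier measured from the reactant at its lowest located minimum. Across the whole step the calculation arrives at a -18.8 kcal/mol reaction energy at ωB97M-V/def2-TZVP//B3LYP-D3(BJ)/def2-SVP in the gas phase, in free energy (harmonic, 1 M), between the reactant and the product, each at its lowest located minimum. For the climb itself it gives a barrier of 18.5 kcal/mol at ωB97M-V/def2-TZVP//B3LYP-D3(BJ)/def2-SVP in the gas phase, in free energy (harmonic, 1 M), above the reactant at its lowest located minimum. The blind forecast of 21.0 kcal/mol for the barrier in free energy (harmonic, 1 M) above the reactant at its lowest located minimum at ωB97M-V/def2-TZVP//B3LYP-D3(BJ)/def2-SVP in the gas phase was 2.5 kcal/mol too high.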